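`O=C[C:2]([CH:7]=[CH2:8])=[CH2:3].c1csc([CH:6]=[O:5])c1>>O=C[C:2]1=[CH:7][CH2:8][C@@H:6](c2cccs2)[O:5][CH2:3]1`

`C[C:2]([CH:7]=[CH2:8])=[CH2:3].c1csc([CH:6]=[O:5])c1>>C[C:2]1=[CH:7][CH2:8][C@H:6](c2cccs2)[O:5][CH2:3]1`

One class holds both reactions shown: taken from left to right as drawn, either one is a hetero-Diels-Alder reaction of a diene with a heterodienophile.

The formyl member and the methyl member share one molecule on the left-hand side: a thiophene ring bearing an aldehyde group on the ring carbon next to sulfur, with C6 doubly bonded to O5. The second molecule on that side is, in each member, a chain of four carbons with double bonds at C2-C3 and C8-C7, joined through the single bond C7-C2. The right-hand side of each member is one molecule, a six-membered ring of C2, C7, C8, C6, O5 and C3, with the thiophene ring attached at C6. In both members, C8-C6 and C3-O5 are new bonds. The double bonds of C2-C3, C8-C7 and C6-O5 are gone: each drops to a single bond, while C7-C2 rises to a double bond. The one group changed stands on C2: a formyl group in the formyl member, a methyl group in the methyl member. On each side it sits on C2, an atom of C7-C2 and C2-C3, and next to C3, an atom of the new C3-O5 bond. The new bond C8-C6 lies further off, with C7 between C2 and C8.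

A reaction energy is, for both members, the difference between the separate, relaxed molecules of the two sides, left-hand side subtracted from right-hand side; only the kind of energy changes; level and medium stay B3LYP-D3(BJ)/def2-SVP and the gas phase; lower means more negative or less positive, and a lower member is named only where the two differ by more than 1.0 kcal/mol; the same structures, optimised at B3LYP-D3(BJ)/def2-SVP, are used for both kinds of energy, and the harmonic frequencies come from that level; the conditions behind a free energy are an ideal gas at 1 atm for each molecule, and 298.15 K; both reactions join two molecules into one; the entropy lost with the free motion of two molecules enters only the free energy, with a plus sign. In electronic energy the reaction energy of the formyl member is -24.9 kcal/mol and that of the methyl member -22.0 kcal/mol; the difference comes to 2.9 kcal/mol, and the lower value belongs to the formyl member. The reaction energies in free energy are -6.5 kcal/mol (the formyl member) and -3.8 kcal/mol (the methyl member); the difference comes to 2.7 kcal/mol, and the lower value belongs to the formyl member. The difference, the methyl member's reaction energy less the formyl member's, is itself a reaction energy: that of a formal exchange, the methyl member's reaction run forwards and the formyl member's run backwards. As the kind of energy changes, the formyl member's reaction energy shifts by +18.4 kcal/mol, the methyl member's by +18.2 kcal/mol; the difference was +2.9 kcal/mol and becomes +2.7 kcal/mol: a change of 0.2 kcal/mol. From 470 reactions of this class 479 pairs were formed and counted: a reaction energy shifts by 18.9 kcal/mol in the median, a difference by 0.3 kcal/mol (sizes only); eight in ten differences change by 0.7 kcal/mol at most; a lower member is named in electronic energy in 337 pairs; in free energy that member stays lower in 317, gives way in none, and the call is too close in 20; this pair was itself counted. If a further pair from the class is to be judged, take the difference as it stands in electronic energy and use that value in free energy: eight pairs out of ten stay within 0.7 kcal/mol; the ranking is kept in 317 of 337 ranked pairs; the 0.3 kcal/mol of a difference compares with 18.9 kcal/mol for a reaction energy on its own: at least double; the 0.7 kcal/mol reflects how the differences scatter, not how accurate the harmonic treatment is. The rule, applied to this pair, misses by 0.2 kcal/mol, within the 0.7 kcal/mol allowed; in electronic energy as in free energy, the lower reaction energy belongs to the formyl member.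

How often such an estimate holds was counted on some computed cases of the class; for further cases it may hold less often.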